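The forecaster pictured `C/[CH:3]=[CH:9]\[CH:5]=[O:8].CCO[CH:6]=[CH2:2]>>CCO[C@H:6]1[O:8][CH:5]=[CH:9][C@H:3](C)[CH2:2]1` as a four-atom chain of the unsaturated aldehyde closing onto the two carbons of the vinyl ether. The step drawn here, read from left to right, is a hetero-Diels-Alder reaction of a heterodiene with an alkene. Partner A is `C/[CH:3]=[CH:9]\[CH:5]=[O:8]`, which bears C3, C5, O8 and C9, and partner B is `[CH2:2]=[CH:6]OCC`, which bears C2 and C6. In partner A, C3 bears the methyl group and is joined through C9 and C5 to the carbonyl oxygen O8. In partner B, C6 bears the ethoxy group and C2 is the methylene end. Two bonds form, C3-C2 and O8-C6, so a six-membered ring closes. C3-C9, C5-O8 and C2-C6 each drop to a single bond, and C9-C5 rises to a double bond.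

The forecaster reasoned that the carbonyl would leave partner A poor in electrons and that the ether oxygen would leave partner B rich in them. It reasoned that the empty orbital of partner A would meet the filled orbital of partner B. The forecaster assumed that the largest coefficients of these orbitals would sit on C3 and on C2. That pairing should make C3-C2 the bond that forms first and furthest, and O8-C6 should trail well behind it. A positive charge building at C6 should find support in the ethoxy group, and the forecaster thought that this would let the two bonds differ strongly. The forecaster guessed a length for each new bond at the saddle point, and it expected O8-C6 to be clearly the more stretched of the two. The forecaster judged that the cost of distorting both partners should dominate the free-energy barrier, and it guessed a height from the neutral and uncatalysed nature of the step. The forecaster concluded that the saddle point would be early because the oxygen-carbon bond would be so far from formed and the carbon-carbon bond would be only modestly advanced.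

In the calculation, energies are given in free energy (low modes after Grimme, 1 M) at ωB97M-V/def2-TZVP//B3LYP-D3(BJ)/def2-SVP in the gas phase and a barrier is counted from the complex of the two partners, unless something else is named. The frontier orbitals come next, with the HOMO of partner B at -6.1 eV at B3LYP-D3(BJ)/def2-SVP and the LUMO of partner A at -1.9 eV at B3LYP-D3(BJ)/def2-SVP. Across the two possible pairings, the gap from the HOMO of partner B to the LUMO of partner A at B3LYP-D3(BJ)/def2-SVP, 4.2 eV, is smaller than the gap from the HOMO of partner A to the LUMO of partner B at B3LYP-D3(BJ)/def2-SVP, 7.7 eV. On the price of reshaping the two molecules, the electronic distortion energy of partner B at B3LYP-D3(BJ)/def2-SVP in the gas phase, 12.2 kcal/mol, is smaller than that of partner A, 22.8 kcal/mol. Set against this price stands an electronic interaction energy of -20.8 kcal/mol between the two distorted partners at the transition state at B3LYP-D3(BJ)/def2-SVP in the gas phase. The climb to the saddle point appears first as a 14.1 kcal/mol barrier at B3LYP-D3(BJ)/def2-SVP in the gas phase, in electronic energy, above the separated molecules. Next comes a 26.3 kcal/mol barrier at ωB97M-V/def2-TZVP//B3LYP-D3(BJ)/def2-SVP in the gas phase, in free energy (low modes after Grimme, 1 M), above the complex of the two partners. The blind forecast of 26.5 kcal/mol for the barrier in free energy (low modes after Grimme, 1 M) above the complex of the two partners at ωB97M-V/def2-TZVP//B3LYP-D3(BJ)/def2-SVP in the gas phase proved 0.2 kcal/mol too high, which counts as a hit. Beyond the saddle point the path reaches a reaction energy of -22.9 kcal/mol at ωB97M-V/def2-TZVP//B3LYP-D3(BJ)/def2-SVP in the gas phase, in free energy (low modes after Grimme, 1 M), between the minima at the two ends of the path.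

The geometry of the saddle point remains. By bond order is meant the Wiberg bond order in the IAO basis, by charge the IAO charge, at B3LYP-D3(BJ)/def2-SVP. The structure has a single imaginary frequency of 477i cm-1, and the path has a single stage. The path ends with C3-C2 measuring 1.54 Å at the product end of the path and crosses the saddle point with C3-C2 measuring 1.95 Å at the transition state. The forecast of 2.10 Å for C3-C2 proved 0.15 Å too long, which counts as a hit. For the ring oxygen, the path ends with O8-C6 measuring 1.44 Å at the product end of the path and crosses the saddle point with O8-C6 measuring 2.50 Å at the transition state. The forecast of 2.55 Å for O8-C6 proved 0.05 Å too long, which counts as a hit. C3-C2 makes up 90% of the stretching of the two forming bonds in the imaginary mode. The optimised structure has a C3-C2 bond order of 0.53 at the transition state and an O8-C6 bond order of 0.15. Elsewhere in the reacting chain stand a C9-C5 bond order of 1.38, a C3-C9 bond order of 1.32 and a C5-O8 bond order of 1.53. Along the path C3-C2 changes before O8-C6. In terms of progress, C3-C2 stands at 53% of its change in bond order at the transition state, and O8-C6 stands at 17% of its change in bond order. The two forming bonds have made 35% of their change in bond order on average. The blind forecast that the transition state would be early holds: the saddle point is early.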